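At the reactant end of the path stands `[H]/[O+:5]=[C-:3]/[CH2:9][C:6](=O)ON`. Its carbon C3 carries a formal negative charge and is drawn with a double bond to the positively charged, protonated oxygen O5. On its other side C3 is joined to the methylene carbon C9, and C9 in turn holds C6, the carbonyl carbon of the ester group whose single-bonded oxygen bears an amino group.

The product is `NO[C:6](=O)[C:3]([OH:5])=[CH2:9]`. Here C6 is attached to C3, C9 has become a terminal methylene end, and O5 is a plain hydroxyl oxygen on C3. The ester group has therefore moved from one carbon to its neighbour.

Which bonds must change for that? C6-C3 forms and C6-C9 breaks. As drawn, C3-O5 drops to a single bond and C3-C9 rises to a double bond. The migrating carbon C6 and the two carbons it travels between, C9 and C3, make up a ring of three atoms at the transition state.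

Three things are open. Where on the path does the transition state lie? How do the new bond and the old bond of C6 stand against each other there? And how high is the climb?

Two conventions are needed to read what comes. For the energies, the level is B3LYP-D3(BJ)/def2-SVP in the gas phase and the energies are given in electronic energy, unless something else is named; a barrier is counted from the minimum at the reactant end of the path. For the bonds, by bond order is meant the Wiberg bond order in the IAO basis, by charge the IAO charge.

Is there any stop along the way, a species in which C6 rests between its two partners? The calculation finds that the path runs in one stage.

Now to the top of the path, where the thing to look at is the triangle itself: the distance from C6 to each of its two carbon partners, and the bond order of each link. The calculation gives that at 42% of the stretch of the path in which the bonds change the electronic energy at B3LYP-D3(BJ)/def2-SVP in the gas phase is 23.0 kcal/mol above the minimum at the reactant end of the path, with C6-C3 at 1.76 Å (bond order 0.55), C6-C9 at 1.72 Å (0.60).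

Where does that place the transition state? In the calculation the transition state comes at 42% of the stretch of the path in which the bonds change, and judged by how far the bond changes have come, the transition state is central.

Which of the two bonds of C6 has come further at that point? According to the calculation, C6-C3 is further along than C6-C9 at the transition state.

How high is the climb, then? For the path itself the calculation gives a barrier of 23.0 kcal/mol in electronic energy above the minimum at the reactant end of the path at B3LYP-D3(BJ)/def2-SVP in the gas phase. A single-point energy on the same geometries gives a barrier of 26.0 kcal/mol in electronic energy above the minimum at the reactant end of the path at ωB97M-V/def2-TZVP//B3LYP-D3(BJ)/def2-SVP in the gas phase.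

What remains is the product side of the path. There the question is where C6 has settled, what is left of its old link to C9, and where the energy stands relative to the starting minimum. The calculation shows that at 98% of the stretch of the path in which the bonds change the electronic energy at B3LYP-D3(BJ)/def2-SVP in the gas phase is -14.0 kcal/mol above the minimum at the reactant end of the path, with C6-C3 at 1.51 Å (bond order 0.94), C6-C9 at 2.14 Å (0.09).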